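Take the drawing and look at what sits on the reacting atoms: `C/[CH:4]=[CH:3]/[CH:2]=[CH:7]/Cl.C[N:9]=[O:1]>>C[C@H:4]1[CH:3]=[CH:2][C@@H:7](Cl)[N:9](C)[O:1]1`. The step drawn here, read from left to right, is a hetero-Diels-Alder reaction of a diene with a heterodienophile. What does each end of the diene carry? In `C/[CH:4]=[CH:3]/[CH:2]=[CH:7]/Cl`, C4 bears a methyl group and C7 a chlorine atom, and these two carbons are the ends of a chain with double bonds C3-C4 and C7-C2. The heterodienophile `C[N:9]=[O:1]` is nitrosomethane: a methyl group sits on N9, and N9 is double-bonded to O1. Which atom meets which? The chlorine-bearing C7 meets N9, and the methyl-bearing C4 meets O1: C7-N9 forms and C4-O1 forms, two new bonds. And what is gone? No atoms part company as drawn. C3-C4, C7-C2 and N9-O1 each drop to a single bond, and C2-C3 rises to a double bond. Two molecules have become the single product `C[C@H:4]1[CH:3]=[CH:2][C@@H:7](Cl)[N:9](C)[O:1]1`, a six-membered ring in which oxygen and nitrogen are neighbours, with C4 and C7 drawn as stereocentres. Both reaction energies are differences between the separate, relaxed molecules of the two sides, product side less reactant side; the level is B3LYP-D3(BJ)/def2-SVP in the gas phase, for geometries and harmonic frequencies too; in this class two molecules become one. This step's reaction energy: -41.4 kcal/mol in electronic energy, -35.8 kcal/mol with zero-point energy; the correction is +5.6 kcal/mol. The correction is a change in zero-point energy, the energy that every vibration keeps even at absolute zero: where two molecules join, part of their translation and rotation turns into new vibrations, which add to the product side's zero-point energy. Over 22,029 computed steps of every class in which two molecules become one (up to 28 non-hydrogen atoms), around a median of +4.5 kcal/mol, four in five of the corrections lie from +3.4 kcal/mol to +5.6 kcal/mol; without a class to go by, the estimate is the electronic reaction energy plus 4.5 kcal/mol, give or take 1.1 kcal/mol. That count is mostly of cycloadditions, though, and a whole class of any kind can lie outside its margin. Set apart as this class, 648 counted steps show a median correction of +5.0 kcal/mol, with +3.4 kcal/mol to +5.7 kcal/mol for four in five; this step lies inside that range. On a further step of the class the estimate of the reaction energy with zero-point energy is its electronic reaction energy plus 5.0 kcal/mol, give or take 1.6 kcal/mol, as far as that range reaches from the median; such a margin covers the correction alone and says nothing of how accurate either reaction energy is. Worked on this step, the rule by the count of molecules gives -36.9 kcal/mol; computed: -35.8 kcal/mol; 1.1 kcal/mol apart, inside the count's margin of 1.1 kcal/mol. Worked with the class's median, -41.4 kcal/mol plus 5.0 kcal/mol comes to -36.4 kcal/mol, 0.6 kcal/mol from the computed -35.8 kcal/mol, inside the class's margin of 1.6 kcal/mol; of the two the class's rule lands nearer.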